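`COC(=O)[N:5]=[N+:1]=[N-:6].C[C:3](C)=[CH:4]C(=O)C(F)(F)F`

Notes on the azide step; read the groups before anything else. On the azide, N5 carries the ester group, N6 is the bare terminal nitrogen, and N1 stands between them. On the alkene, C3 carries two methyl groups, while C4 carries one hydrogen and the trifluoroacetyl group. Written out, the step is `COC(=O)[N:5]=[N+:1]=[N-:6].C[C:3](C)=[CH:4]C(=O)C(F)(F)F>>COC(=O)[N:5]1[N:1]=[N:6][C@@H:4](C(=O)C(F)(F)F)[C:3]1(C)C`.

As drawn, from left to right, this step is a 1,3-dipolar cycloaddition of an azide to an alkene.

The new bonds are N5-C3 and N6-C4, and the drawn product has a five-membered ring of N5, N1, N6, C4 and C3.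

The forecaster reasoned that the ester group on N5 would drain electron density from the azide. It reasoned that the ketone on C4 would make the alkene electron poor as well. It argued that two such partners should pair badly. It thought that N5 would pay a price on reaching C3, the carbon with the two methyl groups. The forecaster concluded that the barrier should stand above that of a simple azide adding to a plain alkene. For the reaction energy, the forecaster reasoned that two new bonds in place of two pi bonds should release energy. It expected the quaternary carbon beside the ester-bearing nitrogen and the lost enone conjugation to take some of that back.

Now the height of the saddle point. Here the level is ωB97M-V/def2-TZVP//B3LYP-D3(BJ)/def2-SVP in the gas phase, energies are told in electronic energy and a barrier is measured from the separated molecules, save where something else is named. The calculation gives a barrier of 19.3 kcal/mol at ωB97M-V/def2-TZVP//B3LYP-D3(BJ)/def2-SVP in the gas phase, in electronic energy, above the separated molecules. The blind forecast of 27.0 kcal/mol for the barrier in electronic energy above the separated molecules at ωB97M-V/def2-TZVP//B3LYP-D3(BJ)/def2-SVP in the gas phase was 7.7 kcal/mol too high.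

Next, the same saddle point under other methods. Level after level on the same structures (the saddle point and the minima on both sides, from B3LYP-D3(BJ)/def2-SVP), the barrier in electronic energy above the separated molecules in the gas phase reads 11.8 kcal/mol at B3LYP-D3(BJ)/def2-SVP, 12.0 kcal/mol at PBE0-D3(BJ)/def2-SVP, 18.5 kcal/mol at ωB97X-D/6-311+G(d,p), 22.0 kcal/mol at ωB97X-D/def2-TZVP and 19.3 kcal/mol at ωB97M-V/def2-TZVP. Now each move away from the geometry's own level, one at a time. From B3LYP-D3(BJ)/def2-SVP to PBE0-D3(BJ)/def2-SVP//B3LYP-D3(BJ)/def2-SVP the barrier, counted from the separated molecules, moves by 0.2 kcal/mol: the two values count as about the same; both barriers are in electronic energy in the gas phase. Then, from B3LYP-D3(BJ)/def2-SVP to ωB97X-D/6-311+G(d,p)//B3LYP-D3(BJ)/def2-SVP the barrier, counted from the separated molecules, rises by 6.7 kcal/mol; both barriers are in electronic energy in the gas phase. The third move to note: from B3LYP-D3(BJ)/def2-SVP to ωB97X-D/def2-TZVP//B3LYP-D3(BJ)/def2-SVP the barrier, counted from the separated molecules, rises by 10.2 kcal/mol; both barriers are in electronic energy in the gas phase.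

Solvent models come last, four of them. Going from the gas phase to a conductor-like polarizable continuum model of acetonitrile at B3LYP-D3(BJ)/def2-SVP, in electronic energy, raises the barrier, counted from the separated molecules, by 1.6 kcal/mol. Then, going from the gas phase to the SMD (solvation model based on density) continuum model of acetonitrile at B3LYP-D3(BJ)/def2-SVP, in electronic energy, moves the barrier, counted from the separated molecules, by 0.5 kcal/mol: the two values count as about the same. For the third model, going from the gas phase to a conductor-like polarizable continuum model of toluene at B3LYP-D3(BJ)/def2-SVP, in electronic energy, moves the barrier, counted from the separated molecules, by 1.0 kcal/mol: the two values count as about the same. And for the fourth, going from the gas phase to the SMD (solvation model based on density) continuum model of toluene at B3LYP-D3(BJ)/def2-SVP, in electronic energy, moves the barrier, counted from the separated molecules, by 0.0 kcal/mol: the two values count as about the same.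

Now where the step leads. The step shows a -13.8 kcal/mol reaction energy at B3LYP-D3(BJ)/def2-SVP in the gas phase, in electronic energy, between the minima at the two ends of the path. It also shows a -19.5 kcal/mol reaction energy at ωB97M-V/def2-TZVP//B3LYP-D3(BJ)/def2-SVP in the gas phase, in electronic energy, between the minima at the two ends of the path. The calculation adds a -23.8 kcal/mol reaction energy at ωB97M-V/def2-TZVP//B3LYP-D3(BJ)/def2-SVP in the gas phase, in electronic energy, between the separate, relaxed molecules of the two sides. The blind forecast of -22.0 kcal/mol for the reaction energy in electronic energy between the separate, relaxed molecules of the two sides at ωB97M-V/def2-TZVP//B3LYP-D3(BJ)/def2-SVP in the gas phase was 1.8 kcal/mol too high, which counts as a hit.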